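`COC(=O)[N:7]=[N+:3]=[N-:6].C[C:9](Oc1ccccc1)=[CH2:5]`

Start with what sits on the reacting atoms. On the azide, N7 carries the methyl ester group, N3 is the central nitrogen and N6 is the open end. On the alkene, C9 carries a methyl group and a phenoxy group, while C5 is a plain methylene end. The reaction as drawn is `COC(=O)[N:7]=[N+:3]=[N-:6].C[C:9](Oc1ccccc1)=[CH2:5]>>COC(=O)[N:7]1[N:3]=[N:6][C@:9](C)(Oc2ccccc2)[CH2:5]1`. As drawn, from left to right, this step is a 1,3-dipolar cycloaddition of an azide to an alkene. Two bonds form: N7-C5 and N6-C9. In the same step C5-C9 drops to a single bond, and so does N7-N3.

From these groups one would expect the phenoxy group on C9 to make C5 the electron-rich end of the alkene, but the forecaster mistakenly thought that the ester group should make N7 the electrophilic end of the azide, when that end is in fact the terminal N6. From that mistaken premise the forecaster reasoned that the pairing of C5 with N7 was matched and would lower the barrier against an unactivated azide and alkene. The forecaster judged that making C9 quaternary would be affordable. The forecaster reasoned that trading two pi bonds for two new single bonds should make the reaction clearly exothermic. It expected the new quaternary carbon and the lost conjugation of the oxygen with the alkene and of the azide with the ester to temper that gain.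

Now for energies: the level is ωB97M-V/def2-TZVP//B3LYP-D3(BJ)/def2-SVP in the gas phase, the energies are given in electronic energy and a barrier is counted from the separated molecules, unless something else is named. In the calculation the step needs a barrier that comes to 23.8 kcal/mol in electronic energy above the separated molecules at ωB97M-V/def2-TZVP//B3LYP-D3(BJ)/def2-SVP in the gas phase. The blind forecast of 16.0 kcal/mol for the barrier in electronic energy above the separated molecules at ωB97M-V/def2-TZVP//B3LYP-D3(BJ)/def2-SVP in the gas phase lies 7.8 kcal/mol under the calculated value.

That is one figure for this saddle point, and others stand beside it. Zero-point energy comes next, with a barrier that comes to 24.9 kcal/mol in electronic energy with zero-point energy above the separated molecules at ωB97M-V/def2-TZVP//B3LYP-D3(BJ)/def2-SVP in the gas phase. The enthalpy of activation is the heat content of the saddle point minus that of the separated molecules, with the zero-point and thermal motion of each included. The enthalpy figure is a barrier that comes to 24.3 kcal/mol in enthalpy above the separated molecules at ωB97M-V/def2-TZVP//B3LYP-D3(BJ)/def2-SVP in the gas phase. At B3LYP-D3(BJ)/def2-SVP in the gas phase, enthalpy in place of electronic energy moves the barrier, counted from the separated molecules, by 0.5 kcal/mol: the two values count as about the same.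

Free energy is the next kind, and here the step shows a barrier that comes to 38.8 kcal/mol in free energy (harmonic, 1 atm) above the separated molecules at ωB97M-V/def2-TZVP//B3LYP-D3(BJ)/def2-SVP in the gas phase. At B3LYP-D3(BJ)/def2-SVP in the gas phase, free energy (harmonic, 1 atm) in place of electronic energy raises the barrier, counted from the separated molecules, by 15.0 kcal/mol. Treating the low modes by Grimme's method yields a barrier that comes to 39.4 kcal/mol in free energy (low modes after Grimme, 1 atm) above the separated molecules at ωB97M-V/def2-TZVP//B3LYP-D3(BJ)/def2-SVP in the gas phase. The standard state comes last. The harmonic treatment then has a barrier that comes to 36.9 kcal/mol in free energy (harmonic, 1 M) above the separated molecules at ωB97M-V/def2-TZVP//B3LYP-D3(BJ)/def2-SVP in the gas phase. The Grimme treatment has a barrier that comes to 37.5 kcal/mol in free energy (low modes after Grimme, 1 M) above the separated molecules at ωB97M-V/def2-TZVP//B3LYP-D3(BJ)/def2-SVP in the gas phase.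

The step closes the ring in `COC(=O)N1C[C@@](C)(Oc2ccccc2)N=N1`. The path ends with a reaction energy that comes to -23.7 kcal/mol in electronic energy between the minima at the two ends of the path at ωB97M-V/def2-TZVP//B3LYP-D3(BJ)/def2-SVP in the gas phase. The same two ends show a reaction energy that comes to -19.8 kcal/mol in electronic energy between the minima at the two ends of the path at B3LYP-D3(BJ)/def2-SVP in the gas phase. The free molecules show a reaction energy that comes to -29.7 kcal/mol in electronic energy between the separate, relaxed molecules of the two sides at ωB97M-V/def2-TZVP//B3LYP-D3(BJ)/def2-SVP in the gas phase. The blind forecast of -28.0 kcal/mol for the reaction energy in electronic energy between the separate, relaxed molecules of the two sides at ωB97M-V/def2-TZVP//B3LYP-D3(BJ)/def2-SVP in the gas phase lies 1.7 kcal/mol over the calculated value and counts as a hit.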